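Student: How high is the barrier when the hydrogen on the imine carbon of `[H]/N=C/OCC#N` moves over to the nitrogen, and what does the transition state look like?

Tutor: Let us start from what a forecaster said who saw only the drawings. The forecaster reasoned that a hydrogen would have to hop from one atom of the carbon-nitrogen double bond to its neighbour. It reasoned that the carbon would be left divalent, with support from the amino group and the alkoxy oxygen beside it. To the forecaster, the cyanomethyl group on the oxygen was remote and should matter little.

Before going on, read the drawings yourself. The labelled reaction is `[H]/[N:9]=[CH:5]/OCC#N>>N#CC[O+]=[C-:5][NH2:9]`. In the reactant, C5 carries H5, is doubly bonded to N9, and is singly bonded to the oxygen of the cyanomethoxy group. In the product `N#CC[O+]=[C-:5][NH2:9]`, the former H5 stands on N9, and C5 is drawn with a negative formal charge next to a positively charged oxygen. Two bonds are exchanged: C5-H5 breaks and N9-H5 forms. The link N9-C5 drops to a single bond in the drawing, and the link from C5 to the oxygen rises to a double bond. The three reacting atoms C5, N9 and H5 make a ring of three at the transition state.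

Now the rest of the forecaster's argument. The forecaster thought that a pi bond and a carbon-hydrogen bond would be traded for a nitrogen-hydrogen bond and a divalent carbon. It reasoned that the product should therefore lie well above the reactant. The forecaster pictured the hydrogen bridging C5 and N9 in a tight three-centre arrangement, and it expected a large barrier for such a shift. The forecaster argued that a climb of this kind should put the saddle point on the product side. It expected the bond to carbon to be well stretched there, and it expected the hydrogen to stand closer to nitrogen than to carbon.

Then the calculation. On the shape of the path, the path has a single stage. The saddle point has a single imaginary frequency of 1608i cm-1, and the geometry there gives 1.30 Å for N9-H5 and 1.29 Å for C5-H5 at the transition state. For reference, the calculation gives C5-H5 at 1.10 Å at the reactant end of the path and N9-H5 at 1.02 Å at the product end of the path.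

To ask how far the bonds have gone we need a convention: by bond order is meant the Wiberg bond order in the IAO basis, by charge the IAO charge, at B3LYP-D3(BJ)/def2-SVP. With that, the calculation gives an N9-H5 bond order of 0.40 at the transition state and a C5-H5 bond order of 0.51. The bond between the two heavy atoms shows an N9-C5 bond order of 1.49. As a measure of progress, the two forming and breaking bonds have made 45% of their change in bond order on average. The calculation also gives a synchronicity of 0.95 at the transition state. For the migrating hydrogen the charges are 0.13 e on H5 at the reactant end of the path and 0.25 e on H5 at the transition state.

Now your question about the height. A word on the energies: what follows is electronic energy at ωB97M-V/def2-TZVP on geometries from B3LYP-D3(BJ)/def2-SVP in the gas phase wherever nothing else is named, with each barrier counted from the minimum at the reactant end of the path. The calculation gives a barrier of 81.0 kcal/mol in electronic energy above the minimum at the reactant end of the path at ωB97M-V/def2-TZVP//B3LYP-D3(BJ)/def2-SVP in the gas phase. For the step as a whole it gives a reaction energy of 33.2 kcal/mol in electronic energy between the minima at the two ends of the path at ωB97M-V/def2-TZVP//B3LYP-D3(BJ)/def2-SVP in the gas phase.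

That leaves the comparison, item by item. On the barrier: the blind forecast of 75.0 kcal/mol for the barrier in electronic energy above the minimum at the reactant end of the path at ωB97M-V/def2-TZVP//B3LYP-D3(BJ)/def2-SVP in the gas phase came out 6.0 kcal/mol too low. On the new bond to nitrogen: the blind forecast of 1.30 Å for N9-H5 at the transition state came out exactly right, which counts as a hit. On the bond to carbon: the forecast of 1.35 Å for C5-H5 came out 0.06 Å too long, which counts as a hit. On the position of the saddle point: the blind forecast that the transition state would be late does not hold: the saddle point is central.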